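`CC(=O)[C@@]1(C)C[C@H:2]2[CH:1]=[N:3][C@@H:5]1[N:4]=[N:7]2>>CC(=O)[C@@]1(C)C[CH:2]=[CH:1][N:3]=[CH:5]1.[N:7]#[N:4]`

`CS[C@]1(C)C[C@@H:2]2[CH:1]=[N:3][C@H:5]1[N:4]=[N:7]2>>CS[C@]1(C)C[CH:2]=[CH:1][N:3]=[CH:5]1.[N:7]#[N:4]`

As drawn, from left to right, either reaction is a retro-Diels-Alder loss of dinitrogen from the bridged adduct of an azine and an alkene or allene.

Same in both the acetyl member and the methylthio member: the bicyclic skeleton and what happens to it. Bridgehead carbons C2 and C5 are joined by three bridges of two atoms each, all rings being six-membered. One bridge is C1 and N3, double-bonded to each other; one is N4 and N7, also double-bonded; the third is an unlabelled methylene on C2 and an unlabelled quaternary carbon on C5. Two bonds break, C2-N7 and N4-C5, and no new bond appears between separate atoms. N7-N4 rises to a triple bond, C2-C1 rises to a double bond, C5-N3 rises to a double bond, and N3-C1 drops to a single bond.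

The one changed group sits on the quaternary carbon, which carries a methyl group in both. The acetyl member has an acetyl group there, attached through its carbonyl carbon; the methylthio member has a methylthio group, attached through sulfur. That carbon keeps all its bonds and stands next to C5, an atom that loses one.

The products are dinitrogen, from N4 and N7, and a six-membered ring of the remaining skeleton atoms, with N3 as its one nitrogen and the quaternary carbon still carrying both substituents.

No lower barrier is named where the two lie within 1.0 kcal/mol; both members' barriers are counted from the reactant at its lowest located minimum; one set of geometries, from B3LYP-D3(BJ)/def2-SVP, serves both levels; the numbers compared are electronic energies in the gas phase.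

For the acetyl member the barrier at B3LYP/def2-SVP is 7.6 kcal/mol, for the methylthio member it is 6.8 kcal/mol: the two lie 0.8 kcal/mol apart, too close to call.

The acetyl member comes to a barrier of 7.9 kcal/mol at B3LYP-D3(BJ)/def2-SVP, the methylthio member to one of 6.7 kcal/mol; between the two lies a gap of 1.2 kcal/mol, the methylthio member being the lower.

Between B3LYP/def2-SVP and B3LYP-D3(BJ)/def2-SVP the two barriers move by +0.3 kcal/mol (the acetyl member) and -0.1 kcal/mol (the methylthio member); taken as the methylthio member's barrier less the acetyl member's, the gap is -0.8 kcal/mol at B3LYP/def2-SVP and -1.2 kcal/mol at B3LYP-D3(BJ)/def2-SVP, a move of 0.4 kcal/mol.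

With 416 pairs of 385 reactions of this class counted, a barrier's move has a median size of 0.3 kcal/mol, a gap's move one of 0.1 kcal/mol, and eight of ten gaps move by no more than 0.3 kcal/mol; 70 of the pairs have a gap that is called at B3LYP/def2-SVP: at B3LYP-D3(BJ)/def2-SVP the order is kept in 51 of these, turned round in none and too close to call in 19; this pair is among those counted.

Turning to a further pair of the class, the gap at B3LYP-D3(BJ)/def2-SVP is estimated as the gap at B3LYP/def2-SVP, plus or minus 0.3 kcal/mol in eight cases of ten; a single barrier is another matter: its median move, 0.3 kcal/mol, is at least twice the gap's, 0.1 kcal/mol; these numbers leave aside how near either level comes to the truth.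

Here the gap moves by 0.4 kcal/mol, which is beyond the allowance of 0.3 kcal/mol; the order of the two is too close to call at B3LYP/def2-SVP and called at B3LYP-D3(BJ)/def2-SVP, with the methylthio member the lower.

How often such an estimate holds was counted on some computed cases of the class; for further cases it may hold less often.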